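`[CH:9]#[N+:4][NH-:6].CC(C)(CC#N)[CH:2]=[O:8]`

Five atoms make up the ring in which the bonds change: C9, N4 and N6 from one partner, C2 and O8 from the other. The reaction as drawn is `[CH:9]#[N+:4][NH-:6].CC(C)(CC#N)[CH:2]=[O:8]>>CC(C)(CC#N)[C@H:2]1[NH:6][N:4]=[CH:9][O:8]1`. The step drawn here, read from left to right, is a 1,3-dipolar cycloaddition of a nitrile imine to a carbonyl group. For the numbers further on, by bond order is meant the Wiberg bond order in the IAO basis, by charge the IAO charge.

One partner, `[CH:9]#[N+:4][NH-:6]`, is a short chain of three atoms. C9 carries one hydrogen and is drawn with a triple bond to N4, which bears a formal plus charge. N6 sits at the other end of the chain and carries one hydrogen and a formal minus charge. The other partner, `CC(C)([CH:2]=[O:8])CC#N`, holds a carbonyl group. C2 carries one hydrogen and a double bond to O8, and it is joined to a carbon with two methyl groups and a methylene group that leads on to the cyano group. The methyl groups and the cyano group stay outside the ring of reacting atoms.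

Two new bonds close the ring: C9-O8 and N6-C2. O8-C2, drawn double on the left, drops to a single bond. C9-N4 is drawn triple on the left and double on the right. No hydrogen moves in the drawing: C2, C9 and N6 each keep theirs.

Energies come next. What follows is electronic energy at B3LYP-D3(BJ)/def2-SVP in the gas phase, with each barrier counted from the complex of the two partners, wherever nothing else is named. Look at the pairs C9 with O8 and N6 with C2. In the calculation, 1% of the way along the stretch of the path in which the bonds change, the electronic energy at B3LYP-D3(BJ)/def2-SVP in the gas phase lies 2.9 kcal/mol above the complex of the two partners; C9-O8 measures 2.61 Å (bond order 0.04), N6-C2 measures 2.52 Å (0.09).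

Where does the transition state lie along this stretch? The transition state lies at 44% of the stretch of the path in which the bonds change.

How far have the two forming bonds come there? At the transition state the two forming bonds stand, on average, at 28% of their change in bond order; under 40% counts as early and over 60% as late, so it is early; the per cent of the stretch measures something else, the place on the way.

How high is the barrier at that point? The climb comes out as a barrier that comes to 9.6 kcal/mol above the complex of the two partners, in electronic energy at B3LYP-D3(BJ)/def2-SVP in the gas phase. Beside it stands a barrier that comes to 9.5 kcal/mol above the complex of the two partners, in electronic energy at ωB97M-V/def2-TZVP//B3LYP-D3(BJ)/def2-SVP in the gas phase.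

The path has a single stage. Look again at C9-O8 and N6-C2. 100% of the way along the stretch of the path in which the bonds change, the electronic energy at B3LYP-D3(BJ)/def2-SVP in the gas phase lies 40.8 kcal/mol below the complex of the two partners; C9-O8 measures 1.42 Å (bond order 1.00), N6-C2 measures 1.57 Å (0.93). Still, at 100% of that stretch the path is not yet at its end: the energy there lies 5.4 kcal/mol above the minimum at the product end of the path. The calculation finds a reaction energy of -46.2 kcal/mol between the minima at the two ends of the path, in electronic energy at B3LYP-D3(BJ)/def2-SVP in the gas phase.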